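`CC[S@@:5](=O)[O:7][CH2:9][CH:8]=[CH2:1]`

The bond to be made is C1-S5 and the bond to be broken is C9-O7 in the reaction `CC[S@@:5](=O)[O:7][CH2:9][CH:8]=[CH2:1]>>CC[S@:5](=O)([CH2:1][CH:8]=[CH2:9])=[O:7]`. As drawn, from left to right, this step is a [2,3] rearrangement of an allyl sulfinate to an allyl sulfone. On the left stands the allyl sulfinate: S5 is drawn with a defined configuration and carries an ethyl group, an unlabelled doubly bonded oxygen and O7, which is singly bonded to S5 and links it to the allyl chain through C9. C9 is a methylene carbon bonded to C8, and C8 bears one hydrogen and a double bond to the methylene end C1. On the right stands the allyl sulfone: S5 carries the ethyl group, two doubly bonded oxygens, one of them O7, and the methylene carbon C1. O7-S5 rises to a double bond. C1-C8 drops to a single bond, and C8-C9 rises to a double bond, with C9 as the methylene end of the product's chain. Each reaction energy is taken between the reactant and the product, each at its lowest located minimum; the two levels differ in how the energy is computed, not in the structures: the geometries are those of B3LYP-D3(BJ)/def2-SVP; all energies are electronic energies in the gas phase. From M06-2X/def2-TZVP to ωB97M-V/def2-TZVP this step's reaction energy goes from -10.8 kcal/mol to -13.1 kcal/mol; that is a shift of -2.3 kcal/mol. Over 97 counted steps of this class, the shift has its median at -2.1 kcal/mol; -2.4 kcal/mol to -1.8 kcal/mol holds eight of ten; this step is among those counted and lies inside that span. As to a further step of the class, take 2.1 kcal/mol off the value at M06-2X/def2-TZVP, and the result estimates that step's reaction energy at ωB97M-V/def2-TZVP; 0.3 kcal/mol is the margin, that span's farthest reach from its median; such a margin covers the move from one level to the other and says nothing of the error left at the second. On this step: -10.8 kcal/mol less 2.1 kcal/mol gives -12.9 kcal/mol; the calculation at ωB97M-V/def2-TZVP has -13.1 kcal/mol; the two values lie 0.2 kcal/mol apart, inside the margin.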